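The ring of reacting atoms at the saddle point of `C[C:2](C)([C:9]#N)[CH:1](O)[C:3](N)=O>>C[C:2](C)=[CH:1]O.N#[C:9][C:3](N)=O` has four members: C1, C2, C9 and C3. In this step, as in every member of its class, a carbon-carbon bond forms, two carbon-carbon bonds break and a carbon-carbon single bond becomes a double bond; the members are steps that start from one molecule, all from two public data sets and recomputed here. In the steps of one class the same bonds change and the same ones share an atom; the members have at most 10 non-hydrogen atoms. The reactant is a single open-chain molecule, and every species is drawn without formal charges. C2 is a quaternary carbon: it bears two methyl groups, the cyano group through C9, and C1. C1 is a secondary alcohol carbon, carrying a hydroxyl group and one hydrogen, and it links C2 to C3. C3 is the carbonyl carbon of a primary amide, with a doubly bonded oxygen and an amino group beside its bond to C1. C9 is the nitrile carbon, triply bonded to its nitrogen and singly bonded to C2. As drawn, the two atoms C1 and C2 separate C3 from C9 in the reactant. Two single bonds are lost in this step: C2-C9, which ties the cyano group to the quaternary carbon, breaks, and C1-C3, which ties the amide carbon to the alcohol carbon, breaks. The new bond C3-C9 forms between the amide carbon and the nitrile carbon, and C2-C1 rises to a double bond. One molecule gives two. The product `C[C:2](C)=[CH:1]O` is an enol, whose new double bond joins C2, now bearing just its two methyl groups, to C1, bearing the hydroxyl group and one hydrogen. The product `N#[C:9][C:3](N)=O` is cyanoformamide, in which C3 now bears the cyano group beside its oxygen and amino group. B3LYP-D3(BJ)/def2-SVP for energies, geometries and harmonic frequencies alike, an ideal gas at 298.15 K and 1 atm; in this class one molecule passes through the saddle point, and barriers count from the minimum at the reactant end of the path. To reach a free energy of activation the electronic barrier is corrected for zero-point energy, for thermal enthalpy and, through minus the temperature times its change, for entropy. The electronic barrier of this step, 84.5 kcal/mol, becomes 82.0 kcal/mol in free energy: the correction amounts to -2.5 kcal/mol. 406 steps counted for the class: a median correction of -2.1 kcal/mol, four in five between -3.5 kcal/mol and -1.0 kcal/mol; this step's correction lies inside that range. The rule to carry over: electronic barrier less 2.1 kcal/mol gives the barrier in free energy, within 1.4 kcal/mol for at least four in five counted steps. Here: 82.4 kcal/mol with the median correction, 82.0 kcal/mol by the calculation: 0.4 kcal/mol apart, inside the margin.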